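Start with the drawing, everyone, and read off what sits where. Going round the ring of `N#C[C:8]1=[C:4](c2ccccc2)[O:3][C:5](=[O:1])[C:6]1=[O:7]` you meet O3, C4, C8, C6 and C5. C4 bears a phenyl group and C8 bears a cyano group, while C5 and C6 carry the carbonyl oxygens O1 and O7. Now take the partner, `CCC[C:4]1=[C:8](C#N)[C:6](=[O:7])[C:5](=[O:1])[O:3]1`. It has the same ring and the same labels, with a propyl group on C4.

What has to happen to these atoms? Write the step out for the phenyl member: `N#C[C:8]1=[C:4](c2ccccc2)[O:3][C:5](=[O:1])[C:6]1=[O:7]>>N#C[C:8]([C:4](c1ccccc1)=[O:3])=[C:6]=[O:7].[C-:5]#[O+:1]`. You can see that O3-C5 breaks and C5-C6 breaks, so C5 leaves with O1 as carbon monoxide. C5-O1 rises to a triple bond, and in the chain left behind, O3-C4 rises to a double bond, C8-C4 drops to a single bond and C6-C8 rises to a double bond. That gives a ketene at C6 and a ketone at C4.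

Where is the one change, then? The group that varies sits on C4, an atom bonded to O3, and O3 is one end of a breaking bond.

What would you predict from the structures alone? The forecaster reasoned that a lengthening O3-C5 would leave C4 with partial positive charge. It argued that a phenyl ring on C4 would spread that charge by conjugation, and that a propyl chain would offer only weaker inductive donation. The forecaster thought that the phenyl ring would stabilise the reactant as well and so cancel part of that gain. The forecaster concluded that the phenyl member would have the lower barrier by a definite gap.

Here the level is ωB97M-V/def2-TZVP//B3LYP-D3(BJ)/def2-SVP in the gas phase, energies are told in electronic energy and a barrier is measured from the reactant at its lowest located minimum, save where something else is named. The blind forecast that the phenyl member would have the lower barrier does not hold: the barrier in electronic energy above the reactant at its lowest located minimum at ωB97M-V/def2-TZVP//B3LYP-D3(BJ)/def2-SVP in the gas phase for the phenyl member, 29.5 kcal/mol, is higher than that for the propyl member, 27.0 kcal/mol. The blind forecast of 1.5 kcal/mol for the gap by which the phenyl member would lie below the other, both barriers taken in electronic energy above the reactant at its lowest located minimum at ωB97M-V/def2-TZVP//B3LYP-D3(BJ)/def2-SVP in the gas phase, came out 4.0 kcal/mol too large.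

How far apart do the two members stand? The barrier in electronic energy above the reactant at its lowest located minimum at ωB97M-V/def2-TZVP//B3LYP-D3(BJ)/def2-SVP in the gas phase of the phenyl member lies 2.5 kcal/mol above that of the propyl member.

Now turn to the two transition states and compare them bond by bond. Which bonds do you ask about? Take O3-C5, one atom away from C4, and then C5-C6. The bond orders are of Wiberg's kind, in the IAO basis, at B3LYP-D3(BJ)/def2-SVP. How far has each of them come in the two members, and how evenly? The two members are about the same in the mean share of their change in bond order that the two breaking bonds have made, the share of its change in bond order that O3-C5 has made, the share of its change in bond order that C5-C6 has made and the synchronicity, all at the transition state.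

Where on the path does the saddle point sit? The transition state is late in both members.

And where does the step end? The reaction energy in electronic energy between the separate, relaxed molecules of the two sides at ωB97M-V/def2-TZVP//B3LYP-D3(BJ)/def2-SVP in the gas phase for the propyl member, 15.4 kcal/mol, is lower than that for the phenyl member, 17.5 kcal/mol.

Finally, the geometry's own level has its say: the barrier in electronic energy above the reactant at its lowest located minimum at B3LYP-D3(BJ)/def2-SVP in the gas phase for the phenyl member, 32.8 kcal/mol, is higher than that for the propyl member, 28.5 kcal/mol.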